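Question: for the step `COc1ccc([C:1]2=[CH:6][C:5](=O)[C@H:7]2C)cc1>>COc1ccc(/[C:1]([CH:6]=[C:5]=O)=[CH:7]/C)cc1`, which bonds change, where does the transition state lie, and how high is the barrier?

Answer: C5-C7 has to break, and no bond forms between atoms that were unconnected. The step drawn here, read from left to right, is an electrocyclic ring opening of a cyclobutenone to a vinylketene. The reactant `COc1ccc([C:1]2=[CH:6][C:5](=O)[C@H:7]2C)cc1` holds a four-membered ring that is open in the product `C/[CH:7]=[C:1](\[CH:6]=[C:5]=O)c1ccc(OC)cc1`. Reading the drawing around that ring, C6-C1 drops to a single bond, C1-C7 rises to a double bond and C5-C6 rises to a double bond. C5 is the carbonyl carbon and keeps its oxygen. C1 carries the para-methoxyphenyl group, C7 carries a methyl group and a hydrogen, and C6 carries a hydrogen. This drawing leaves four questions open. How far has C5-C7 stretched at the saddle point? How much of that bond is left there? Have the neighbouring bonds of the ring moved with it? Does charge shift between C5 and C7 as they part?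

Start with the length: the optimised structures have C5-C7 measuring 1.57 Å at the reactant end of the path and C5-C7 measuring 2.12 Å at the transition state. Charges are IAO charges and bond orders are Wiberg bond orders in the IAO basis, at B3LYP-D3(BJ)/def2-SVP. On this measure the breaking bond shows a bond order of 0.40 for C5-C7 at the transition state, and C5-C7 has made 59% of its change in bond order. The neighbouring bonds of the ring stand at a bond order of 1.38 for C5-C6, a bond order of 1.30 for C1-C7 and a bond order of 1.31 for C6-C1. For the carbonyl end of the breaking bond, the calculation shows C5 with a charge of 0.37 e at the reactant end of the path and C5 with a charge of 0.40 e at the transition state. The methyl-bearing end appears as C7 with a charge of -0.15 e at the reactant end of the path and C7 with a charge of -0.21 e at the transition state.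

Where does this saddle point lie between reactant and product? This is a central transition state, and along the path the bonds change in one stage.

How high is it? The level is ωB97M-V/def2-TZVP//B3LYP-D3(BJ)/def2-SVP in the gas phase and the energies are given in electronic energy, unless something else is named; a barrier is counted from the minimum at the reactant end of the path. One set of structures, the saddle point and the minima on both sides as optimised at B3LYP-D3(BJ)/def2-SVP, gives a barrier in electronic energy above the minimum at the reactant end of the path in the gas phase of 28.5 kcal/mol at B3LYP-D3(BJ)/def2-SVP, 27.3 kcal/mol at B3LYP-D3(BJ)/def2-TZVP, 30.8 kcal/mol at M06-2X/6-311+G(d,p), 31.7 kcal/mol at M06-2X/6-31G(d) and 31.4 kcal/mol at ωB97M-V/def2-TZVP. Does a continuum medium move that figure? At B3LYP-D3(BJ)/def2-SVP, in electronic energy, the SMD (solvation model based on density) continuum model of acetonitrile in place of the gas phase raises the barrier, counted from the reactant at its lowest located minimum, by 2.4 kcal/mol. At B3LYP-D3(BJ)/def2-SVP, in electronic energy, the SMD (solvation model based on density) continuum model of toluene in place of the gas phase raises the barrier, counted from the reactant at its lowest located minimum, by 1.4 kcal/mol.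

Where does the step end? The calculation closes the step with a reaction energy between the minima at the two ends of the path, in electronic energy at ωB97M-V/def2-TZVP//B3LYP-D3(BJ)/def2-SVP in the gas phase that comes to 3.2 kcal/mol.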